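`[NH:1]([C:5](=[O:6])[C@H:7]([CH:2](C)C)NC(=O)c1c(O)ccc(Cl)c1)[c:3]1ccccc1`

I look first at what flanks the moving bond: C5 carries O6 and C7, and N1 carries H1 and a phenyl ring through C3. Here is the whole molecule: `[NH:1]([C:5](=[O:6])[C@H:7]([CH:2](C)C)NC(=O)c1c(O)ccc(Cl)c1)[c:3]1ccccc1`. The moving part is C5-N1. The motion is a turn about the carbon-nitrogen bond in an N-aryl amide. I see that C7 holds an isopropyl group through C2, and also an amide nitrogen leading to a benzoyl group with chlorine and hydroxyl on its ring. The origin of the energies and geometries is OrbMol v2, a neural network potential.

The forecaster took C5-N1 for an amide bond with partial double-bond character, and reasoned that the rotation broke that conjugation. The start, with the phenyl ring on the side of O6, looked like the usual trans secondary amide, favoured because the ring stayed clear of the crowded carbon C7. The end put the ring beside C7, where the forecaster judged that it had to twist out of the amide plane, at a cost in strain and ring conjugation, while a helpful contact of H1 was lost; the end therefore seemed clearly uphill, more than in a simple anilide. The barrier seemed lower than for an alkyl amide, because the nitrogen lone pair was already partly shared with the phenyl ring, and at the saddle the ring regained conjugation with that lone pair while the groups on C7 released some strain. Against this stood the loss of the internal contact of the start. At the saddle, the forecaster pictured N1 going pyramidal and C5-N1 stretching toward a plain bond between a carbonyl carbon and an amine nitrogen.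

Now I open the calculation. The measure is gas-phase electronic energy, from the first minimum. I find a barrier of 11.7 kcal/mol. The barrier belongs to a single starting conformer. The guess of 16.0 kcal/mol for the barrier proved 4.3 kcal/mol too high. I also read a barrier of 13.9 kcal/mol for the way back. The second minimum sits 2.2 kcal/mol below the first. The forecast of 4.5 kcal/mol for the end minus the start ended up 6.7 kcal/mol too high. The potential was fitted to ωB97M-V with def2-TZVPD.

I trace the groups on N1 next. C3 and H1 trade places: C3 is on the side of O6 at the outset, H1 at the finish. At the outset the dihedral angle O6-C5-N1-H1 is about 170°, at the top 73°, at the finish about 5°. The torsion O6-C5-N1-C3 reads -56° at the top, against about 5° at the outset and about -175° at the finish. At the top both groups on N1 lean toward O6, one on each face of the carbonyl plane. Just one of the two ways over the top was calculated.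

Then I watch the bond itself. At the top C5-N1 is 1.45 Å; it is 1.37 Å at the outset and 1.37 Å at the finish. The guess for the axis at the transition state, 1.44 Å, was 0.01 Å too short. I turn to the nitrogen. The total of the bond angles around N1 goes from 358° at the outset to about 340° at the top and to 360° at the finish. I check the carbonyl and its neighbour. At the top C5-O6 comes to 1.20 Å; it is 1.21 Å at the outset and 1.21 Å at the finish. C5-C7 passes from 1.53 Å at the outset to 1.52 Å at the top and to 1.53 Å at the finish.

Now I look beyond the axis. C7-C5 turns as well on the way. The torsion C2-C7-C5-O6 is about -95° at the outset, -84° at the top and about -10° at the finish. N1-C3 turns as well on the way.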